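`C[C:7](=[O:10])[C:3](c1ccccn1)=[C:5]=[O:9].C[C:2]#[C:6]C`

The carbon C3 of `C[C:7](=[O:10])[C:3](c1ccccn1)=[C:5]=[O:9]` carries three groups: an acetyl group, whose carbonyl carbon is C7 and whose oxygen is O10; a pyridine ring, attached through the ring carbon next to its nitrogen; and the ketene unit, in which C3 is double-bonded to C5 and C5 to O9. Each carbon of the triple bond C2-C6 in `C[C:2]#[C:6]C` bears one methyl group, and none of the carbons C2, C3, C5, C6 and C7 carries a hydrogen atom. The product is `C[c:7]1[o:10][c:2](C)[c:6](C)[c:5](=[O:9])[c:3]1-c1ccccn1`. As drawn, from left to right, this step is a [4+2] cycloaddition of an alpha-oxoketene with an alkyne to a 4H-pyran-4-one. The atoms O10, C7, C3 and C5 form a chain in the oxoketene, and its two ends, O10 and C5, are the atoms that meet the alkyne. The two ends of the alkyne are alike as drawn, so C2 and C6 differ only by their labels. Two bonds form: O10-C2 joins the acetyl oxygen to one alkyne carbon, and C5-C6 joins the ketene carbon to the other. A six-membered ring closes, made of O10, C2, C6, C5, C3 and C7. O10-C7 drops to a single bond, C3-C5 drops to a single bond, and C7-C3 rises to a double bond. C2-C6, a triple bond in the alkyne, is a double bond in the product. C5 ends as the ring's carbonyl carbon, bonded to C3, C6 and O9, and O10 as the ring oxygen, bonded to C2 and C7. No structure was relaxed in a solvent model: each such model acts on the gas-phase geometries as they are; one level serves throughout, B3LYP-D3(BJ)/def2-SVP, and the energies are electronic; barriers are heights above the separated molecules. From the gas phase to a conductor-like polarizable continuum model of acetonitrile this step's barrier goes from 17.7 kcal/mol to 17.9 kcal/mol: a change of +0.2 kcal/mol. In the class as counted, 277 steps, the same change of medium shifts the barrier by +2.6 kcal/mol in the median, and by +1.4 kcal/mol to +3.3 kcal/mol in eight of ten; this step belongs to those counted and lies below that span. If a further step of this class is in question, to get the barrier in the conductor-like model of acetonitrile, add 2.6 kcal/mol to the one in the gas phase, the margin being 1.2 kcal/mol, the farthest that the span runs from its median; the margin is as wide as the shift scatters in the class and says nothing of a model's accuracy. On the present step 17.7 kcal/mol plus 2.6 kcal/mol comes out at 20.3 kcal/mol, beside 17.9 kcal/mol computed in the conductor-like model of acetonitrile, a distance of 2.4 kcal/mol, outside the margin; had nothing been added, only 0.2 kcal/mol would lie between the two: this step is served better without the rule.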